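Question: which bonds change in the step `C=C[C:6](C(=O)OC)=[N+:1]=[N-:9].C[C:2]#[C:3]Br>>C=C[C@@:6]1(C(=O)OC)[N:1]=[N:9][C:3](Br)=[C:2]1C`, and how high is its barrier?

C6, the diazo carbon, carries a vinyl group and the methyl ester group, and a double bond joins it to N1, which is joined in turn to the terminal nitrogen N9. As drawn, N1 bears a formal plus and N9 a formal minus. The other partner is an alkyne with a methyl group on C2 and a bromine atom on C3, so its two ends are different.

The product shows how the partners combine. The ends of the three-atom unit C6, N1, N9 meet the two ends of the triple bond: C6 meets the methyl-bearing carbon and N9 meets the bromine-bearing carbon. Two bonds form, C6-C2 and N9-C3, in the same step, and they close a ring that runs C6, N1, N9, C3, C2. C6-N1 drops to a single bond. C2-C3 drops to a double bond. The product carries no formal charges. C6 now has four single bonds, to the vinyl group, the ester group, N1 and C2, and it is a stereocentre as drawn. The vinyl double bond stands unchanged, the bromine atom stays on C3 and the methyl group stays on C2. No atom leaves: both nitrogens remain in the product. At the transition state C6, N1, N9, C3 and C2 form a ring of five atoms, and the ester carbonyl group is s-trans to the reacting C6-N1 double bond. What remains is the height of the climb to that saddle point.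

No structure was relaxed in a solvent: each number there rests on single points at the gas-phase geometries and is set against the gas phase; energies are electronic, at B3LYP-D3(BJ)/def2-SVP, the barrier counted from the complex of the two partners; 0.5 kcal/mol or less counts as about the same. For this step the calculation finds a barrier of 24.5 kcal/mol in the gas phase. Acetonitrile lowers the barrier by 0.1 kcal/mol in the conductor-like model and lowers it by 0.5 kcal/mol in SMD: both count as about the same as in the gas phase. Toluene leaves the barrier unchanged to the tenth of a kcal/mol in the conductor-like model and lowers it by 0.3 kcal/mol in SMD: both count as about the same as in the gas phase. In the conductor-like model the barrier comes out about the same in acetonitrile and in toluene: 0.1 kcal/mol apart. The charges are IAO charges. The labelled atoms are the diazo carbon C6, the nitrogens N1 and N9 and the alkyne carbons C2 and C3: C6-C2 and N9-C3 form, C6-N1 drops to a single bond and C2-C3 drops to a double bond, while N1-N9 is drawn double on both sides of the arrow. Signs aside, the labelled atoms bear 0.24 e less charge at the transition state than at the reactant end of the path. Of every 100 steps computed alike whose labelled atoms bear over 0.10 e less charge, signs aside, at the transition state, acetonitrile in the conductor-like model lowers the barrier in 31, leaves it about the same in 36 and raises it in 33: this step is one of the 36 with about the same barrier; in SMD acetonitrile leaves this step's barrier about the same.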